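Student: When somebody quotes the barrier of this cycloaddition, which number is meant?

Tutor: Start with the drawing. The diene `[CH2:8]=[CH:1][C:6](=[CH2:3])OC(C)=O` carries an acetoxy group on C6, an inner carbon of the four-carbon chain C8, C1, C6, C3. The partner `[CH2:5]=[CH:4][N+](=O)[O-]` carries a nitro group on C4, while C5 is a plain methylene end. C8-C4 forms and C3-C5 forms, so a six-membered carbocycle closes. C1-C6 rises to a double bond, while C8-C1, C6-C3 and C4-C5 drop to single bonds. The product is `CC(=O)OC1=CC[C@@H]([N+](=O)[O-])CC1`. The reacting atoms form a ring of six atoms at the saddle point, and its shape is endo.

From the structures alone, the forecaster reasoned that the oxygen substituent pushes electrons into the diene and that the nitro group makes the alkene strongly electron-poor. It reasoned that this polarised pairing should bring the climb below that of an unsubstituted pair. For the reaction energy, the forecaster argued that trading two pi bonds for two sigma bonds in a new ring should release much energy, and it thought that the loss of diene conjugation would temper this slightly.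

Now the convention: barriers are counted from the separated molecules; unless something else is named they are given in electronic energy, in the gas phase, at ωB97M-V/def2-TZVP//B3LYP-D3(BJ)/def2-SVP. In that convention the saddle point stands at a barrier of 13.3 kcal/mol in electronic energy above the separated molecules at ωB97M-V/def2-TZVP//B3LYP-D3(BJ)/def2-SVP in the gas phase. On this climb, the blind forecast of 12.0 kcal/mol for the barrier in electronic energy above the separated molecules at ωB97M-V/def2-TZVP//B3LYP-D3(BJ)/def2-SVP in the gas phase came out 1.3 kcal/mol too low, which counts as a hit. For the overall energy change, the blind forecast of -40.0 kcal/mol for the reaction energy in electronic energy between the separate, relaxed molecules of the two sides at ωB97M-V/def2-TZVP//B3LYP-D3(BJ)/def2-SVP in the gas phase came out 13.3 kcal/mol too high.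

Next, the kind of energy. Going from electronic energy to electronic energy with zero-point energy at B3LYP-D3(BJ)/def2-SVP in the gas phase raises the barrier, counted from the separated molecules, by 1.9 kcal/mol. The enthalpy of activation is the difference in heat content between the saddle point and the starting point, with zero-point and thermal terms added to the electronic energy. For this step, going from electronic energy to enthalpy at B3LYP-D3(BJ)/def2-SVP in the gas phase moves the barrier, counted from the separated molecules, by 0.9 kcal/mol, which counts as about the same. The free energy comes next: going from electronic energy to free energy (harmonic, 1 atm) at B3LYP-D3(BJ)/def2-SVP in the gas phase raises the barrier, counted from the separated molecules, by 16.1 kcal/mol. With the low modes treated after Grimme and the standard state changed, the calculation arrives at a barrier of 27.5 kcal/mol in free energy (low modes after Grimme, 1 M) above the separated molecules at ωB97M-V/def2-TZVP//B3LYP-D3(BJ)/def2-SVP in the gas phase.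

Finally, from where is the barrier counted? Counted from the complex of the two partners the barrier in electronic energy at B3LYP-D3(BJ)/def2-SVP in the gas phase is 7.2 kcal/mol higher than counted from the separated molecules. One caution: in a basis of this size each partner borrows the other's basis functions once the two are close, which lowers the complex and the transition state by a few kcal/mol against the separated molecules (basis-set superposition). Counting from the complex, one finds a barrier of 18.8 kcal/mol in electronic energy above the complex of the two partners at ωB97M-V/def2-TZVP//B3LYP-D3(BJ)/def2-SVP in the gas phase.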